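Look at the step as drawn, and start with the groups that sit on or next to the reacting atoms: `COC(=O)[C:7]1=[C:6]([N+](=O)[O-])[CH2:5][S:4](=O)(=O)[CH2:1]1>>COC(=O)[C:7]([C:6]([N+](=O)[O-])=[CH2:5])=[CH2:1].O=[S:4]=O`. As drawn, from left to right, this step is a cheletropic loss of sulfur dioxide from a 3-sulfolene to a diene. What do you find in the reactant, `COC(=O)[C:7]1=[C:6]([N+](=O)[O-])[CH2:5][S:4](=O)(=O)[CH2:1]1`? You find a five-membered ring of C1, S4, C5, C6 and C7. S4 is a sulfur that carries two doubly bonded oxygens and has a methylene carbon on each side, C1 and C5. Beside those methylene carbons stand the two carbons of the ring double bond: C6 carries the nitro group, and C7 carries the methyl ester group. Which bonds break? There are two, C5-S4 and C1-S4, and S4 leaves with its two oxygens as `O=S=O`. And what becomes of the four carbons? C5-C6 rises to a double bond, C7-C1 rises to a double bond, and C6-C7 drops to a single bond. The diene `[CH2:1]=[C:7]([C:6](=[CH2:5])[N+](=O)[O-])C(=O)OC` is an open chain of C5, C6, C7 and C1, with a methylene end at C5 and another at C1. Every barrier is taken from the reactant at its lowest located minimum; all barriers rest on electronic energies from B3LYP-D3(BJ)/def2-SVP; the structures are the gas-phase ones throughout, and a solvent model is laid on them in single-point calculations. For this step a barrier of 19.9 kcal/mol in the gas phase stands beside one of 20.8 kcal/mol in a conductor-like polarizable continuum model of toluene; the shift with the change of medium is +0.9 kcal/mol. In the class as counted, 494 steps, the median of the shifts is +0.7 kcal/mol, and +0.1 kcal/mol to +1.2 kcal/mol is the span of eight in ten; this step belongs to those counted and lies within that span. For a further step that belongs to this class, the barrier in the gas phase plus 0.7 kcal/mol serves as the estimate of the one in the conductor-like model of toluene; that estimate has a margin of 0.6 kcal/mol, the span's greatest distance from the median; that margin is on the change of medium alone; at 0.6 kcal/mol the margin is over half of the median's 0.7 kcal/mol: the rule says which way the barrier shifts rather than how far. Taking this step as the case, 19.9 kcal/mol plus 0.7 kcal/mol is 20.6 kcal/mol; in the conductor-like model of toluene the calculation finds 20.8 kcal/mol, and that leaves 0.2 kcal/mol, inside the margin; the barrier in the gas phase, left as it is, lies 0.9 kcal/mol from the value computed in the conductor-like model of toluene. B3LYP-D3(BJ)/def2-SVP puts this step's gas-phase barrier too low: on the same geometries ωB97M-V/def2-TZVP gives 33.7 kcal/mol.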